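Let us put `C[CH:3](O)[CH2:8][CH2:7][C:1](=O)CO` on the board and begin where the forecaster began. The forecaster pictured the two middle carbons of the chain leaving as ethylene while their two neighbours join directly. It reasoned that C3, C8, C7 and C1 would have to come into a roughly square arrangement. The forecaster argued that such an exchange of sigma bonds across four centres would be of the symmetry-disfavoured kind, with poorly matched overlap across the ring. It reasoned that the cost should come close to that of breaking two carbon-carbon single bonds, with only partial compensation expected from the new bond and the incipient double bond. A very high barrier was therefore expected. The forecaster thought that the hydroxyl group on C3 and the carbonyl group at C1 could take up some charge separation, but it reasoned that the four-centre geometry would allow little charge to build.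

On geometry, the forecaster reasoned that both breaking bonds should be stretched beyond a single bond yet short of complete cleavage, since the new bond would already have to be forming. It expected C3-C8 to stretch somewhat less than C7-C1, the bond at the acyl carbon. With making and breaking thought to be in balance, the forecaster expected a central transition state.

Now we read the drawing once more for ourselves. In the reactant C3 carries a methyl group and a hydroxyl group, and C1 is the ketone carbon that bears the hydroxymethyl group. C3-C8 breaks, C7-C1 breaks, C3-C1 forms, and C7-C8 rises to a double bond. The products are `CC(O)C(=O)CO` and `C=C`. The reacting atoms form a ring of four atoms at the transition state.

We start with the bond next to the carbinol carbon. The optimised reactant has C3-C8 at 1.54 Å at the reactant end of the path, and the saddle point has C3-C8 at 2.42 Å at the transition state. The forecast of 2.15 Å for C3-C8 is 0.27 Å shorter than the calculated value.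

Then the bond at the ketone carbon. We find C7-C1 at 1.51 Å at the reactant end of the path, and then C7-C1 at 1.75 Å at the transition state. For this distance, the forecast of 2.25 Å for C7-C1 is 0.50 Å longer than the calculated value. Side by side, C3-C8 at the transition state, 2.42 Å, is longer than C7-C1, 1.75 Å. The closing bond stands at the saddle point as C3-C1 at 2.02 Å at the transition state, on its way to C3-C1 at 1.53 Å at the product end of the path.

How far has each bond come? A word on bookkeeping: the charges are IAO charges and the bond orders are of Wiberg's kind, in the IAO basis, at B3LYP-D3(BJ)/def2-SVP. In these terms C3-C8 has covered 79% of the way to its product bond order at the transition state, while C7-C1 has covered 41% of the way to its product bond order. For the new bond, C3-C1 has covered 48% of the way to its product bond order. The ethylene fragment shows a C7-C8 bond order of 1.27. As for the sequence, along the path C3-C8 changes before C7-C1, and along the path the bonds change in one stage. Over the whole set, the three forming and breaking bonds have made 56% of their change in bond order on average at the transition state. On where the saddle point lies, the blind forecast that the transition state would be central holds: the transition state is central.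

What remains is the height. For the convention, energies are given in electronic energy at ωB97M-V/def2-TZVP//B3LYP-D3(BJ)/def2-SVP in the gas phase, unless something else is named, and a barrier is counted from the minimum at the reactant end of the path. The two ends of the path are separated by a 23.3 kcal/mol reaction energy in electronic energy between the minima at the two ends of the path at ωB97M-V/def2-TZVP//B3LYP-D3(BJ)/def2-SVP in the gas phase. The climb to the four-membered array comes out as a 98.7 kcal/mol barrier in electronic energy above the minimum at the reactant end of the path at ωB97M-V/def2-TZVP//B3LYP-D3(BJ)/def2-SVP in the gas phase. The blind forecast of 80.0 kcal/mol for the barrier in electronic energy above the minimum at the reactant end of the path at ωB97M-V/def2-TZVP//B3LYP-D3(BJ)/def2-SVP in the gas phase lies 18.7 kcal/mol under the calculated value.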